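`Fc1ccc([N:5]=[N+:8]=[N-:1])cc1.CN(C)[C:7]#[N:6]`

Let us begin with the ring of atoms in which the bonds change: five atoms, N5, N8 and N1 from the azide, N6 and C7 from the cyano group. The reaction as drawn is `Fc1ccc([N:5]=[N+:8]=[N-:1])cc1.CN(C)[C:7]#[N:6]>>CN(C)[c:7]1[n:5](-c2ccc(F)cc2)[n:8][n:1][n:6]1`. The step drawn here, read from left to right, is a 1,3-dipolar cycloaddition of an organic azide to a cyano group.

We read the left side of the board slowly. N5 carries the fluorinated benzene ring, N8 is the middle nitrogen of the azide with its formal positive charge, and N1 is the terminal nitrogen with its formal negative charge. In the other molecule, C7 carries the dimethylamino group and is triply bonded to N6. On the right of the arrow the two molecules are one, with a ring of five atoms that holds four nitrogens and one carbon. That ring bears the fluorinated benzene ring on one nitrogen and the dimethylamino group on its carbon.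

Two bonds form: N5-C7 and N1-N6. The first joins the nitrogen that bears the benzene ring to the carbon of the cyano group, and the second joins the terminal nitrogen of the azide to the nitrogen of the cyano group. N5-N8, N8-N1 and C7-N6 link the same atoms on both sides of the arrow.

Two things stay open for us, the height of the barrier and the position of the transition state, and we take them in turn as we walk the path from the reactant end to the product end. We fix our terms now. Unless the sentence names something else, read every energy as electronic energy at B3LYP-D3(BJ)/def2-SVP in the gas phase and every barrier as measured from the complex of the two partners. For the bonds, the bond orders are of Wiberg's kind, in the IAO basis and the charges are IAO charges.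

Our eyes go to the atom pairs N5 with C7 and N1 with N6. 25% into the stretch of the path in which the bonds change, the electronic energy at B3LYP-D3(BJ)/def2-SVP in the gas phase stands at 26.8 kcal/mol above the complex of the two partners; N5-C7 is 2.18 Å long (bond order 0.19), N1-N6 is 2.20 Å long (0.19).

Where does the transition state lie? The transition state is reached at 43% of the stretch of the path in which the bonds change.

How high is the barrier there? The calculation gives a 29.7 kcal/mol barrier at B3LYP-D3(BJ)/def2-SVP in the gas phase, in electronic energy, above the complex of the two partners. Beside it stands a 32.3 kcal/mol barrier at ωB97M-V/def2-TZVP//B3LYP-D3(BJ)/def2-SVP in the gas phase, in electronic energy, above the complex of the two partners.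

Does the transition state stand early or late? Early or late is judged here by the bond orders: on average the two forming bonds have come 30% of their way at the transition state (early under 40%, late over 60%), which makes it early; the place on the way, in per cent of the stretch, is a second measure. As for the profile, the path has a single stage.

Beyond the transition state, we return to the atom pairs N5 with C7 and N1 with N6. 77% into the stretch of the path in which the bonds change, the electronic energy at B3LYP-D3(BJ)/def2-SVP in the gas phase stands at 9.7 kcal/mol above the complex of the two partners; N5-C7 is 1.65 Å long (bond order 0.84), N1-N6 is 1.63 Å long (0.93). The point at 77% of that stretch is not the path's end: its energy stands 32.4 kcal/mol above the minimum at the product end of the path. For the whole step we have a reaction energy of -22.7 kcal/mol at B3LYP-D3(BJ)/def2-SVP in the gas phase, in electronic energy, between the minima at the two ends of the path.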